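The bonds to make in `[CH:1]#[N+:6][CH2-:4].CS[CH:9]=[CH2:8]>>CS[C@@H:9]1[CH2:4][N:6]=[CH:1][CH2:8]1` are C1-C8 and C4-C9, and C8-C9 drops to a single bond. What do you have on the left? Take `[CH:1]#[N+:6][CH2-:4]` and read it from one end: C1 carries one hydrogen and a triple bond to N6, N6 bears the formal positive charge, and C4 is a methylene end with the formal negative charge. You are looking at a chain of three heavy atoms, and its two ends, C1 and C4, are the atoms that take on new partners. Now the other reactant, `CS[CH:9]=[CH2:8]`: a methyl group on sulfur, sulfur on C9, and C9 doubly bonded to the terminal carbon C8.

Which end goes to which? The product tells you: C1 is bonded to C8, and C4 is bonded to C9, the carbon that carries the sulfur. Walk around the ring of `CS[C@@H:9]1[CH2:4][N:6]=[CH:1][CH2:8]1`: C9, C4, N6, C1, C8 and back to C9, five atoms in all. What has become of the multiple bonds? Between C1 and N6 the product has a double bond where the reactant has a triple one, and C1 keeps its one hydrogen. C4 keeps its two hydrogens, and in the product neither C4 nor N6 bears a formal charge, so the product is drawn neutral throughout. C9 is now a stereocentre, with sulfur, C4, C8 and one hydrogen around it. No bond at sulfur changes in this step.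

How high is the barrier on the way from the two reactants to `CS[C@H:9]1[CH2:8][CH:1]=[N:6][CH2:4]1`? No structure was relaxed in a solvent: each number there rests on single points at the gas-phase geometries and is set against the gas phase; energies are electronic, at B3LYP-D3(BJ)/def2-SVP, the barrier counted from the complex of the two partners; 0.5 kcal/mol or less counts as about the same. For this step the calculation finds a barrier of 12.3 kcal/mol in the gas phase. The conductor-like model raises the barrier by 1.1 kcal/mol in acetonitrile and raises it by 0.6 kcal/mol in toluene. SMD raises the barrier by 0.9 kcal/mol in acetonitrile and raises it by 0.1 kcal/mol in toluene: the second counts as about the same as in the gas phase. The conductor-like model and SMD lie within 0.5 kcal/mol of each other in the barrier, for each solvent. The charges are IAO charges. The labelled atoms are C1 and C4, the two ends of the chain in `[CH:1]#[N+:6][CH2-:4]`, N6 between them, and C8 and C9, the two doubly bonded carbons of `[CH2:8]=[CH:9]SC`: C1-C8 and C4-C9 form at them, and C8-C9 drops to a single bond. The labelled atoms bear about as much charge, whatever its sign, at the transition state as at the reactant end of the path. In every 100 steps computed alike whose labelled atoms bear about as much charge, signs aside, at the transition state, acetonitrile in the conductor-like model lowers the barrier in 54, raises it in 13 and leaves it about the same in 33: this step belongs to the 13 with the higher barrier; in SMD acetonitrile raises this step's barrier.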